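The isobutyl member: `CC(C)C[C@@:7]1(C)[CH:9]=[CH:2][CH2:4][S:5]1(=O)=O>>CC(C)C/[C:7](C)=[CH:9]/[CH:2]=[CH2:4].O=[S:5]=O`

The dimethoxymethyl member: `COC(OC)[C@@:7]1(C)[CH:9]=[CH:2][CH2:4][S:5]1(=O)=O>>COC(OC)/[C:7](C)=[CH:9]/[CH:2]=[CH2:4].O=[S:5]=O`

The two reactions shown share their class: either one, taken from left to right as drawn, is a cheletropic loss of sulfur dioxide from a 3-sulfolene to a diene.

Both members start from one molecule, a five-membered ring that holds one sulfur atom. The ring atoms, in order, are S5, C7, C9, C2 and C4. S5 carries two oxygens, C7 carries a methyl group, and C9 and C2 share the ring's double bond. Both members end with two molecules on the right-hand side: an open-chain diene with the carbon chain C7, C9, C2, C4, and sulfur dioxide, which is S5 with its two oxygens. The bonds C7-S5 and C4-S5 are gone from the right-hand side. C7-C9 and C2-C4 are double bonds there, and neither is double on the left-hand side. C9-C2 is a single bond there. The one group that is changed is the second substituent on C7. In the isobutyl member it is a methylene carbon bonded to C7, and the next carbon along carries two methyl groups. In the dimethoxymethyl member it is a carbon bonded to C7 that carries two methoxy groups. On the left-hand side this group sits on C7, the ring atom bonded to S5; on the right-hand side it sits on C7, the end of the diene.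

Gas phase and electronic energy are common to the four reaction energies; either member's reaction energy is a difference between the separate, relaxed molecules of the two sides: right-hand side less left-hand side; structures are not part of the comparison: reactants and products are those optimised at B3LYP-D3(BJ)/def2-SVP for both levels; two reaction energies within 1.0 kcal/mol of each other are too close to call; otherwise the more negative one is named as the lower.

Taken at B3LYP-D3(BJ)/def2-SVP, the reaction energy is 9.6 kcal/mol in the isobutyl member's case and 11.0 kcal/mol in the dimethoxymethyl member's: a difference of 1.4 kcal/mol, and the isobutyl member lies lower.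

At ωB97M-V/def2-TZVP the reaction energy of the isobutyl member is 15.9 kcal/mol and that of the dimethoxymethyl member 17.5 kcal/mol; the isobutyl member's reaction energy is the lower of the two, by 1.6 kcal/mol.

The difference, the dimethoxymethyl member's reaction energy less the isobutyl member's, is what a formal exchange would cost or give: the dimethoxymethyl member's reaction forwards together with the isobutyl member's backwards.

The isobutyl member's reaction energy shifts by +6.3 kcal/mol between B3LYP-D3(BJ)/def2-SVP and ωB97M-V/def2-TZVP; the dimethoxymethyl member's shifts by +6.5 kcal/mol; the difference was +1.4 kcal/mol and becomes +1.6 kcal/mol: a change of 0.2 kcal/mol.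

Within the class (397 counted pairs from 293 reactions), 0.7 kcal/mol is the median size of a difference's change, 9.1 kcal/mol that of a reaction energy's shift; in eight pairs out of ten the change is 1.5 kcal/mol or less; ranking is possible at B3LYP-D3(BJ)/def2-SVP for 300 pairs: at ωB97M-V/def2-TZVP the ranking comes out the same in 269, opposite in none, too close to call in 31; that count includes this pair.

If the pair is a new one of this class, take the difference as it stands at B3LYP-D3(BJ)/def2-SVP and use that value at ωB97M-V/def2-TZVP: eight pairs out of ten stay within 1.5 kcal/mol; in 269 of the 300 ranked pairs the lower member stays the same; the 0.7 kcal/mol of a difference compares with 9.1 kcal/mol for a reaction energy on its own: at least double; the 1.5 kcal/mol reflects how the differences scatter, not how accurate either level is.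

Carried over unchanged, this pair's difference would be off by 0.2 kcal/mol, within the 1.5 kcal/mol allowed; the ranking is the same both times: the isobutyl member lies lower at B3LYP-D3(BJ)/def2-SVP and at ωB97M-V/def2-TZVP.

How often such an estimate holds was counted on some computed cases of the class; for further cases it may hold less often.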